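The question is how high the barrier of the step `CC(C)[C@@:6](C)([CH3:1])[O:7][CH:8]=[O:5]>>CC(C)[C:6](C)=[CH2:1].[O:7]=[CH:8][OH:5]` lies, how long H1-C1 and C6-O7 are at its transition state, and where that transition state stands along the path.

On seeing the structures, the forecaster reasoned that the carbonyl oxygen O5 would act as an internal base and would take H1 from the methyl carbon C1.

As drawn, from left to right, this step is an ester pyrolysis (syn elimination of an acid from a carboxylic or carbonic ester).

The drawing gives the frame for that thought. C6 carries a methyl group, an isopropyl group, C1 and the ester oxygen O7. O7 is joined to C8, and C8 carries the carbonyl oxygen O5. H1-O5 forms, while H1-C1 and C6-O7 break. C1-C6 rises to a double bond, O7-C8 rises to a double bond, and C8-O5 drops to a single bond. The products are the alkene `[CH2:1]=[C:6](C)C(C)C` and the acid `[O:7]=[CH:8][OH:5]`. The atoms H1, C1, C6, O7, C8 and O5 make up the ring of six atoms at the transition state.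

The forecaster reasoned that the alkyl groups on the tertiary carbon C6 would stabilise positive charge as C6-O7 stretched. The forecaster concluded that C6-O7 would be strongly extended at the transition state. The hydrogen was expected to be about midway in its transfer, with H1-C1 clearly stretched. The forecaster thought a hydrogen on a methyl group would be the least favourable kind to remove, which is probably mistaken, as ester pyrolysis usually removes such hydrogens about as readily as other alkyl hydrogens. The forecaster reasoned that the formate group would give the carbonyl no extra activation. Against the help from C6, these two points should, in the forecaster's view, keep the barrier from falling sharply. The forecaster concluded that the transition state would be central, since both processes should be advanced by then.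

Now to the optimised geometries. In the calculation, the breaking bond to hydrogen has an H1-C1 distance of 1.09 Å at the reactant end of the path and an H1-C1 distance of 1.26 Å at the transition state. The forecast of 1.35 Å for H1-C1 is 0.09 Å longer than the calculated value and counts as a hit.

The breaking carbon-oxygen bond shows a C6-O7 distance of 1.47 Å at the reactant end of the path and a C6-O7 distance of 2.22 Å at the transition state. The forecast of 2.05 Å for C6-O7 is 0.17 Å shorter than the calculated value.

The bond that forms has an H1-O5 distance of 1.39 Å, and the path ends with an H1-O5 distance of 0.99 Å at the product end of the path. The geometry of the ring includes an angle H1-C1-C6-O7 of -5° at the transition state.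

Turning to the electronic structure of the saddle point, the bond orders are of Wiberg's kind, in the IAO basis and the charges are IAO charges, at B3LYP-D3(BJ)/def2-SVP. The three bonds drawn as forming or breaking carry a bond order of 0.30 for H1-O5 at the transition state, a bond order of 0.54 for H1-C1 and a bond order of 0.22 for C6-O7. The other bonds of the ring carry a bond order of 1.32 for C1-C6, a bond order of 1.51 for O7-C8 and a bond order of 1.45 for C8-O5. H1-O5 stands at 39% of its change in bond order, and H1-C1 stands at 46% of its change in bond order. C6-O7 stands at 74% of its change in bond order. C6-O7 is further along than H1-C1 at the transition state, and at the transition state, H1-O5 is less advanced than C6-O7. Along the path the bonds change in one stage, and along the path H1-C1 and H1-O5 change together. The three forming and breaking bonds have made 53% of their change in bond order on average at the transition state, with a synchronicity of 0.80 at the transition state. The blind forecast that the transition state would be central holds: the saddle point is central.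

The energies remain. For these, what follows is electronic energy at ωB97M-V/def2-TZVP on geometries from B3LYP-D3(BJ)/def2-SVP in the gas phase wherever nothing else is named, with each barrier counted from the minimum at the reactant end of the path. Between the two ends of the step, the calculation arrives at a reaction energy in electronic energy between the minima at the two ends of the path at ωB97M-V/def2-TZVP//B3LYP-D3(BJ)/def2-SVP in the gas phase that comes to 8.5 kcal/mol. The climb to the saddle point comes out as a barrier of 40.4 kcal/mol in electronic energy above the minimum at the reactant end of the path at ωB97M-V/def2-TZVP//B3LYP-D3(BJ)/def2-SVP in the gas phase. The blind forecast of 40.0 kcal/mol for the barrier in electronic energy above the minimum at the reactant end of the path at ωB97M-V/def2-TZVP//B3LYP-D3(BJ)/def2-SVP in the gas phase lies 0.4 kcal/mol under the calculated value and counts as a hit.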